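What could the forecaster see, and what was hidden from it? It had the drawn reactant `C#C[C@H:4]([CH:9]=O)[CH2:2][OH:3]`, the two products `C#CC=C` and `O=CO`, and the list of bonds that change. It had no length, no bond order and no energy.

The drawings alone say this. O3 is the hydroxyl oxygen on the methylene carbon C2. C2 is joined to C4, and C4 carries the aldehyde carbon C9 as well as the alkyne. In the products O3 sits on C9. The bond O3-C9 forms, C4-C9 breaks, O3-C2 breaks, and C2-C4 rises to a double bond. The reacting atoms O3, C2, C4 and C9 close a ring of four atoms at the saddle point.

From this the forecaster reasoned toward a barrier. It thought that a four-centre fragmentation of this kind should be costly. It argued that an electrophilic aldehyde carbon could reward the approaching oxygen, and that conjugation with the alkyne would ease the building of the alkene. The forecaster judged that the cost of parting a carbon-carbon and a carbon-oxygen single bond in such a tight ring should still outweigh these helps. For the geometry it pictured the oxygen shared between its two carbons. The forming bond was expected to be already fairly short, since the forecaster thought the aldehyde carbon a good electrophile. The breaking bond to the methylene carbon was expected to be slightly longer than the forming one. With the two oxygen distances nearly alike, the forecaster concluded that the saddle point should lie midway along the path.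

What has to be known first? The place of the oxygen. The optimised saddle point has O3-C9 at 1.61 Å at the transition state, to be set beside O3-C9 at 1.33 Å at the product end of the path. On this distance, the blind forecast of 1.90 Å for O3-C9 at the transition state came out 0.29 Å too long.

How far has the oxygen left its old carbon? The starting structure shows O3-C2 at 1.40 Å at the reactant end of the path, and the saddle point shows O3-C2 at 1.80 Å at the transition state. The forecast of 1.95 Å for O3-C2 came out 0.15 Å too long, which counts as a hit.

And the carbon-carbon bond that has to go? In the calculation it appears as C4-C9 at 1.53 Å at the reactant end of the path and then as C4-C9 at 2.06 Å at the transition state.

Lengths say where the atoms are; how much bonding remains is a separate question. A convention comes in here: bond orders are Wiberg bond orders in the IAO basis and charges are IAO charges, at B3LYP-D3(BJ)/def2-SVP. The saddle point carries a bond order of 0.64 for O3-C9 at the transition state and a bond order of 0.38 for C4-C9. For the old carbon-oxygen bond there is a bond order of 0.50 for O3-C2, and for the growing alkene a bond order of 1.25 for C2-C4. Counted as progress, on average the three forming and breaking bonds stand at 55% of their change in bond order. As to where on the path the saddle point lies, the blind forecast that the transition state would be central holds: this is a central transition state.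

Does the path have any stop between its ends? The path has a single stage.

What remains is the height. For the energies, what follows is electronic energy at M06-2X/def2-TZVP on geometries from B3LYP-D3(BJ)/def2-SVP in the gas phase wherever nothing else is named, with each barrier counted from the minimum at the reactant end of the path. Between its two ends the step has a reaction energy in electronic energy between the minima at the two ends of the path at M06-2X/def2-TZVP//B3LYP-D3(BJ)/def2-SVP in the gas phase that comes to -4.7 kcal/mol. The climb to the four-membered ring comes out as a 61.2 kcal/mol barrier in electronic energy above the minimum at the reactant end of the path at M06-2X/def2-TZVP//B3LYP-D3(BJ)/def2-SVP in the gas phase. Against that figure, the blind forecast of 57.0 kcal/mol for the barrier in electronic energy above the minimum at the reactant end of the path at M06-2X/def2-TZVP//B3LYP-D3(BJ)/def2-SVP in the gas phase came out 4.2 kcal/mol too low.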